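`C[C:9]1(C)C[C:2]1(N)[O:7][C:1](=O)O`

As drawn, the reactant `CC1(C)[CH2:6][C:2]1(N)[O:7][C:1](=O)O` is a cyclopropane of three carbons. C2 carries an amino group and, through O7, a carbonic acid unit whose central carbon is C1. One ring neighbour of C2 is the methylene carbon C6, with two hydrogens. The other ring neighbour, labelled C9 in the second drawing `C[C:9]1(C)C[C:2]1(N)[O:7][C:1](=O)O`, bears two methyl groups. The groups next to the reacting atoms thus differ only at the ring carbon that takes part.

The fork lies in which ring bond of C2 is given up. In channel 2 the bond C9-C1 forms, C2-C9 breaks and C1-O7 breaks, giving `C[C:9](C)(C[C:2](N)=[O:7])[C:1](=O)O`, in which the carboxyl group sits on the carbon with the two methyl groups. In channel 1 the bond C6-C1 forms, C2-C6 breaks and C1-O7 breaks, giving `CC(C)([CH2:6][C:1](=O)O)[C:2](N)=[O:7]`, in which the carboxyl group sits on the methylene carbon. In both products C2 and O7 are drawn as an amide carbonyl, and in both transition states the reacting atoms form a ring of four atoms.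

From the structures alone, the forecaster reasoned that the two channels would differ only slightly in electronic terms. It thought that the substituted ring carbon might have a somewhat weaker bond to C2, and that this would help channel 2 a little. The forecaster argued that the compact arrangement at the saddle point should weigh against that help. The two methyl groups were expected to get in the way of the incoming carboxyl carbon, whereas the two hydrogens of the methylene carbon should offer almost no resistance. The forecaster judged that channel 1 would have the lower barrier by a small margin.

Geometry comes before energy. For channel 2 the calculation gives C9-C1 at 2.24 Å and C2-C9 at 2.06 Å and C1-O7 at 1.46 Å at the transition state of channel 2. For the two carbon-carbon distances there, C2-C9 at the transition state of channel 2, 2.06 Å, is shorter than C9-C1, 2.24 Å. For channel 1 the calculation gives C6-C1 at 2.13 Å and C2-C6 at 1.98 Å and C1-O7 at 1.47 Å at the transition state of channel 1, and C2-C6 at the transition state of channel 1, 1.98 Å, is shorter than C6-C1, 2.13 Å.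

A word on definitions is needed here: by bond order is meant the Wiberg bond order in the IAO basis, by charge the IAO charge, at B3LYP-D3(BJ)/def2-SVP on the data set's geometries. On the two breaking bonds of channel 2, C2-C9 is further along than C1-O7 at the transition state of channel 2. The corresponding statement for the other member is that at the transition state of channel 1, C1-O7 is less advanced than C2-C6. On the position of the saddle points, the transition state is central in both channels. Much is shared: the two channels are about the same in the C1-O7 distance, the charge on C2, the charge on O7 and the charge on C1, all at the transition state. The charge on the ring carbon that takes up C1 sets the two pictures apart. The calculation finds a charge of -0.11 e on C9 at the transition state of channel 2, against a charge of -0.44 e on C6 at the transition state of channel 1.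

The energies need their convention: what follows is electronic energy at B3LYP-D3/TZVP in the gas phase wherever nothing else is named, with each barrier counted from the reactant as the data set optimised it on its own. The energies are the RGD1 data set's own, at B3LYP-D3/TZVP; the set assigned each saddle point to its reaction with a trained classifier and reports no path followed from any of them at a DFT level; bond orders and charges are ours, at B3LYP-D3(BJ)/def2-SVP on the data set's geometries. On the two product sides, the reaction energy in electronic energy at B3LYP-D3/TZVP in the gas phase (between the molecules of the two sides, each as the data set optimised it on its own) on channel 2, -34.2 kcal/mol, is lower than that on channel 1, -32.8 kcal/mol. On the barriers, the blind forecast that channel 1 would have the lower barrier holds: the barrier in electronic energy at B3LYP-D3/TZVP in the gas phase (above the reactant as the data set optimised it on its own) on channel 2, 54.9 kcal/mol, is higher than that on channel 1, 53.2 kcal/mol. The calculation finds that the barrier in electronic energy at B3LYP-D3/TZVP in the gas phase (above the reactant as the data set optimised it on its own) of channel 2 lies 1.7 kcal/mol above that of channel 1. Within these limits, channel 1 is favoured over channel 2, of the channels that the data set holds from this reactant. On the size of the gap, the blind forecast of 3.0 kcal/mol for the gap by which channel 1 would lie below the other, both barriers taken in electronic energy at B3LYP-D3/TZVP in the gas phase (above the reactant as the data set optimised it on its own), came out 1.3 kcal/mol too large, which counts as a hit.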